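`C[C:9]#[N+:3][S-:8].CC(=O)c1ccc([C:2]#[CH:1])cc1>>CC(=O)c1ccc(-[c:2]2[s:8][n:3][c:9](C)[cH:1]2)cc1`

`[CH:9]#[N+:3][S-:8].CC(=O)c1ccc([C:2]#[CH:1])cc1>>CC(=O)c1ccc(-[c:2]2[s:8][n:3][cH:9][cH:1]2)cc1`

The two reactions drawn here belong to one class: read from left to right, each is a 1,3-dipolar cycloaddition of a nitrile sulfide to an alkyne.

The alkyne is the same in the methyl member and in the hydrogen member: a benzene ring carries an acetyl group and, para to it, an ethynyl group, whose terminal carbon C1 bears a hydrogen and whose internal carbon C2 is bonded to the ring. The acetyl group stands apart from the reacting atoms and keeps all its bonds as drawn. The other partner, the nitrile sulfide, is a chain of three atoms: C9 is triply bonded to N3, which carries the formal positive charge, and N3 is singly bonded to S8, which carries the formal negative charge. Two bonds form in each reaction, C9-C1 and S8-C2, so the two ends of the chain join the two alkyne carbons. No bond is drawn as breaking; C9-N3 and C1-C2, triple bonds in the reactants, remain as bonds of the new ring. The one group that differs is the substituent on C9, an atom that gains a bond: a methyl group in the methyl member, a hydrogen atom in the hydrogen member. Each product is a neutral molecule with a five-membered isothiazole ring. Its ring runs S8, N3, C9, C1, C2; C1 bears hydrogen, and C2, bonded to S8, bears the acetylphenyl group.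

One set of geometries, from B3LYP-D3(BJ)/def2-SVP, serves both levels; both members' barriers are counted from the separated molecules; the barriers are told in electronic energy, in the gas phase; gaps of 1.0 kcal/mol or less are left uncalled. At B3LYP/def2-SVP, the methyl member has a barrier of 12.5 kcal/mol and the hydrogen member one of 11.0 kcal/mol; the hydrogen member's is the lower by 1.5 kcal/mol. At B3LYP-D3(BJ)/def2-SVP the barrier is 5.8 kcal/mol for the methyl member and 5.3 kcal/mol for the hydrogen member; with 0.5 kcal/mol between the two, the barriers are too close to call. With the change of level the methyl member's barrier moves by -6.7 kcal/mol and the hydrogen member's by -5.7 kcal/mol; the gap, the hydrogen member's barrier less the methyl member's, goes from -1.5 kcal/mol to -0.5 kcal/mol: a move of 1.0 kcal/mol. With 312 pairs of 247 reactions of this class counted, the sizes of the moves have these medians: 7.7 kcal/mol for a barrier, 0.3 kcal/mol for a gap; for eight of ten gaps the move is 0.8 kcal/mol or less; of the 111 pairs whose gap is called at B3LYP/def2-SVP, the order is kept at B3LYP-D3(BJ)/def2-SVP by 79, turned round by 5 and too close to call for 27; this pair is among those counted. Where a further pair of the class comes in, carry the gap over from B3LYP/def2-SVP to B3LYP-D3(BJ)/def2-SVP unchanged and allow 0.8 kcal/mol, which covers eight cases of ten; against a gap's 0.3 kcal/mol, a barrier's own median move is 7.7 kcal/mol: twice as much or more; none of these numbers says how accurate either level is. This pair's own move of the gap, 1.0 kcal/mol, lies beyond the 0.8 kcal/mol of eight in ten; the pair's order, called at B3LYP/def2-SVP, comes too close to call at B3LYP-D3(BJ)/def2-SVP.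

How often such an estimate holds was counted on some computed cases of the class; for further cases it may hold less often.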